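Question: on the structures of a single optimisation, how high is the barrier of this step at each level of theory, and how much do the numbers differ from level to level?

Answer: in `Cl[C:5]#[N+:3][O-:8].FC(F)(F)[N:9]=[CH2:7]>>FC(F)(F)[N:9]1[C:5](Cl)=[N:3][O:8][CH2:7]1`, C5 carries a chlorine atom and is triply bonded to N3. N3 bears the formal positive charge and is bonded to O8, which bears the formal negative charge. The other molecule has a trifluoromethyl group on N9, and N9 is double-bonded to C7, a methylene end. Two bonds form, C5-N9 and O8-C7. N9-C7 drops to a single bond, and C5-N3 is drawn as a double bond on the right. The product is a five-membered ring running N9, C5, N3, O8, C7 and back to N9. It keeps the chlorine atom on C5 and the trifluoromethyl group on N9, and it carries no formal charges. As drawn, from left to right, this step is a 1,3-dipolar cycloaddition of a nitrile oxide to an imine.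

Between the two sides lies a saddle point with the reacting atoms in a ring of five atoms. That saddle point and the minima on both sides were optimised at B3LYP-D3(BJ)/def2-SVP in the gas phase, and every other level named below is a single point on those structures. Three things stay open. How high is the barrier at each level? What reaction energy does each level give? And by how much does each barrier differ from the one at the level of the optimisation?

For the energies, what follows is electronic energy at B3LYP-D3(BJ)/def2-SVP in the gas phase wherever nothing else is named, with each barrier counted from the separated molecules. The calculation finds a 3.6 kcal/mol barrier in electronic energy above the separated molecules at B3LYP-D3(BJ)/def2-SVP in the gas phase. A single point on the same structures gives a 9.3 kcal/mol barrier in electronic energy above the separated molecules at B3LYP/def2-SVP//B3LYP-D3(BJ)/def2-SVP in the gas phase. The next two levels yield a 7.4 kcal/mol barrier in electronic energy above the separated molecules at ωB97X-D/def2-SVP//B3LYP-D3(BJ)/def2-SVP in the gas phase and an 8.0 kcal/mol barrier in electronic energy above the separated molecules at ωB97X-D/6-311+G(d,p)//B3LYP-D3(BJ)/def2-SVP in the gas phase. Another single point brings a 7.5 kcal/mol barrier in electronic energy above the separated molecules at M06-2X/6-311+G(d,p)//B3LYP-D3(BJ)/def2-SVP in the gas phase. The remaining level is reported from two starting points, with a 1.7 kcal/mol barrier in electronic energy above the separated molecules at B3LYP-D3(BJ)/6-31G(d)//B3LYP-D3(BJ)/def2-SVP in the gas phase and an 8.4 kcal/mol barrier in electronic energy above the complex of the two partners at B3LYP-D3(BJ)/6-31G(d)//B3LYP-D3(BJ)/def2-SVP in the gas phase. The depth of the complex is no sharp number here: in a double-zeta basis close partners borrow each other's basis functions, and that lowers both the complex and the transition state by a few kcal/mol against the separated molecules.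

Now the reaction energies, in the same order of levels. For `FC(F)(F)N1CON=C1Cl` against `[O-][N+]#CCl` and `C=NC(F)(F)F`, the opening pair of levels yields a reaction energy in electronic energy between the separate, relaxed molecules of the two sides at B3LYP-D3(BJ)/def2-SVP in the gas phase that comes to -45.7 kcal/mol and a reaction energy in electronic energy between the separate, relaxed molecules of the two sides at B3LYP/def2-SVP//B3LYP-D3(BJ)/def2-SVP in the gas phase that comes to -40.3 kcal/mol. The next pair brings a reaction energy in electronic energy between the separate, relaxed molecules of the two sides at ωB97X-D/def2-SVP//B3LYP-D3(BJ)/def2-SVP in the gas phase that comes to -51.5 kcal/mol and a reaction energy in electronic energy between the separate, relaxed molecules of the two sides at ωB97X-D/6-311+G(d,p)//B3LYP-D3(BJ)/def2-SVP in the gas phase that comes to -48.2 kcal/mol. The closing pair has a reaction energy in electronic energy between the separate, relaxed molecules of the two sides at M06-2X/6-311+G(d,p)//B3LYP-D3(BJ)/def2-SVP in the gas phase that comes to -51.2 kcal/mol and a reaction energy in electronic energy between the separate, relaxed molecules of the two sides at B3LYP-D3(BJ)/6-31G(d)//B3LYP-D3(BJ)/def2-SVP in the gas phase that comes to -48.9 kcal/mol.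

What remains is the third question, the difference of each barrier from the one at the level of the optimisation. Set against B3LYP-D3(BJ)/def2-SVP, B3LYP/def2-SVP//B3LYP-D3(BJ)/def2-SVP raises the barrier, counted from the separated molecules, by 5.7 kcal/mol, both in electronic energy in the gas phase. Next, set against B3LYP-D3(BJ)/def2-SVP, ωB97X-D/def2-SVP//B3LYP-D3(BJ)/def2-SVP raises the barrier, counted from the separated molecules, by 3.8 kcal/mol, both in electronic energy in the gas phase. In the same terms, set against B3LYP-D3(BJ)/def2-SVP, ωB97X-D/6-311+G(d,p)//B3LYP-D3(BJ)/def2-SVP raises the barrier, counted from the separated molecules, by 4.4 kcal/mol, both in electronic energy in the gas phase. Then, set against B3LYP-D3(BJ)/def2-SVP, M06-2X/6-311+G(d,p)//B3LYP-D3(BJ)/def2-SVP raises the barrier, counted from the separated molecules, by 3.9 kcal/mol, both in electronic energy in the gas phase. Finally, set against B3LYP-D3(BJ)/def2-SVP, B3LYP-D3(BJ)/6-31G(d)//B3LYP-D3(BJ)/def2-SVP lowers the barrier, counted from the separated molecules, by 1.9 kcal/mol, both in electronic energy in the gas phase.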